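`O=[C:9]=[CH:4]Cl.CC[C:8](C)=[C:5]=O`

A chlorine and a hydrogen sit on C4, and an ethyl and a methyl group sit on C8, in the reaction as drawn: `O=[C:9]=[CH:4]Cl.CC[C:8](C)=[C:5]=O>>CC[C@@:8]1(C)[C:9](=O)[C@H:4](Cl)[C:5]1=O`. As drawn, from left to right, this step is a [2+2] cycloaddition of two ketenes to a cyclobutane-1,3-dione.

One ketene, `O=[C:9]=[CH:4]Cl`, is a chain of two carbons capped by oxygen: C9 carries the oxygen and is doubly bonded to C4, and C4 bears the chlorine and one hydrogen. The other ketene, `CC[C:8](C)=[C:5]=O`, has C5 carrying the oxygen and doubly bonded to C8, and C8 bears the ethyl group and the methyl group. C4 therefore carries one hydrogen, while both substituents on C8 are carbon groups. C9 and C5 each bear a doubly bonded oxygen and one carbon neighbour, with nothing further attached.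

Two bonds form between the molecules. C4-C5 forms, joining the chlorine-bearing carbon of one ketene to the carbonyl carbon of the other. C9-C8 forms, joining the carbonyl carbon of the chlorinated ketene to the carbon that bears the ethyl and methyl groups. Within the molecules, C4-C9 drops to a single bond, and C8-C5 drops to a single bond. The carbon-oxygen double bonds at C9 and C5 stand in both the reactants and the product.

New in the product, `CC[C@@:8]1(C)[C:9](=O)[C@H:4](Cl)[C:5]1=O`, is a ring of four carbons in which the carbonyl carbons C9 and C5 lie opposite each other, separated by C4 on one side and C8 on the other. C4 and C8 are drawn there as stereocentres.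

Barriers from the separated molecules, in electronic energy, in the gas phase, on geometries optimised at B3LYP-D3(BJ)/def2-SVP. The barrier of this step: 24.6 kcal/mol at B3LYP/def2-SVP; 17.9 kcal/mol at B3LYP-D3(BJ)/def2-SVP; the move, -6.7 kcal/mol. The 99 steps of its class computed alike show -6.1 kcal/mol in the median for that change, eight of ten between -8.0 kcal/mol and -4.8 kcal/mol: this step lies inside that span. Add the class's median to a barrier at B3LYP/def2-SVP: in eight of ten or more of these steps the sum lay within 1.9 kcal/mol of the barrier at B3LYP-D3(BJ)/def2-SVP; on a next step of the class allow for as much. For this step too the sum came within the allowance: 18.5 kcal/mol, 0.6 kcal/mol from its barrier at B3LYP-D3(BJ)/def2-SVP; taken as it is, the barrier at B3LYP/def2-SVP misses that at B3LYP-D3(BJ)/def2-SVP by 6.7 kcal/mol; this step is itself among the 99 steps counted.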